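The bonds to be made and broken stand in `COC(=O)[CH2:7][C:2]1([N+:5](=[O:4])[O-:3])CCC1>>COC(=O)[CH:7]=[C:2]1CCC1.[N:5](=[O:4])[OH:3]`: H7-O3 forms, while H7-C7 and C2-N5 break. The step drawn here, read from left to right, is a five-centre loss of nitrous acid from a nitroalkane.

What is the reactant? `COC(=O)[CH2:7][C:2]1([N+:5](=[O:4])[O-:3])CCC1` is a methyl ester whose carbonyl carbon carries the methylene carbon C7. C7 is bonded to C2, a member of a four-membered carbocycle, and C2 also bears the nitro group through N5. In that group N5 carries a formal positive charge, O3 carries a formal negative charge, and O4 is double-bonded to N5.

Where does the hydrogen go? C7 holds two hydrogens, and H7 is one of them. H7 passes from C7 to O3, which lies two bonds from C2. The five centres are H7, C7, C2, N5 and O3.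

What comes out? C7-C2 rises to a double bond, which gives the unsaturated ester `COC(=O)[CH:7]=[C:2]1CCC1`. The other product is nitrous acid, `[O:4]=[N:5][OH:3]`, in which O3 bears the former H7 and neither N5 nor O3 carries a formal charge.

Barriers are told in electronic energy, at B3LYP-D3(BJ)/def2-SVP; each barrier stands above the reactant at its lowest located minimum; the structures are the gas-phase ones throughout, and a solvent model is laid on them in single-point calculations. This step has a barrier of 41.7 kcal/mol in a conductor-like polarizable continuum model of acetonitrile and one of 42.1 kcal/mol in the SMD (solvation model based on density) continuum model of acetonitrile, a shift of +0.4 kcal/mol with the change of model. Across the 74 steps counted in this class, eight of ten shifts lie from +0.1 kcal/mol to +0.7 kcal/mol, around a median of +0.4 kcal/mol; this step is one of the counted; it lies within that span. If a further step of this class is in question, to get the barrier in the SMD model of acetonitrile, add 0.4 kcal/mol to the one in the conductor-like model of acetonitrile; the margin that goes with the estimate is 0.3 kcal/mol (so far does the span reach from its median); what the margin covers is the shift's spread among the counted steps, not a model's error; at 0.3 kcal/mol the margin is over half of the median's 0.4 kcal/mol: the rule says which way the barrier shifts rather than how far. For the step at hand, 41.7 kcal/mol plus 0.4 kcal/mol gives 42.1 kcal/mol, the very value computed in the SMD model of acetonitrile, to the tenth; had nothing been added, 0.4 kcal/mol would lie between the two.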